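Take this step, and read the groups at its reacting atoms off the drawing: `C/[C:9](C[N:7](C)[CH:2]=O)=[CH:8]/O>>C[C@@:9]1([C@@H:8](O)[CH:2]=O)C[N:7]1C`. The bonds that change in this step: a carbon-carbon bond forms, a carbon-nitrogen bond forms, a carbon-nitrogen bond breaks and a carbon-carbon double bond becomes a single bond; the members of its class, steps that start from one molecule, drawn from two public data sets and recomputed here, share this pattern. The class takes in which changing bonds share an atom and leaves out all else in a structure; in size the members go up to 10 non-hydrogen atoms.

What do you see at the reacting atoms? The reactant is an enol: C8 carries a hydroxyl group and one hydrogen, and a double bond joins it to C9. C9 carries a methyl group and a methylene group, and that methylene group links it to N7. N7 is an amide nitrogen: besides the methylene group it bears a methyl group and the formyl carbon C2, which carries one hydrogen and a doubly bonded oxygen. Which bonds change, then? N7-C2 breaks. C2-C8 forms, and N7-C9 forms. C9-C8 drops to a single bond. What shape do the reacting atoms take at the saddle point? C2, C8, C9 and N7 make up a ring of four atoms. And the product? It is an aziridine, with a new ring of three atoms made of N7, C9 and the methylene carbon. C8 now bears the formyl group as an aldehyde, next to its hydroxyl group and its hydrogen.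

B3LYP-D3(BJ)/def2-SVP, gas phase, for energies, geometries and harmonic frequencies alike; in this class one molecule passes through the saddle point, and both barriers count from the minimum at the reactant end of the path. Vibrations keep half a quantum each even at absolute zero: the zero-point energy; its change on the way to the saddle point goes into the barrier. This step has an electronic barrier of 73.3 kcal/mol; with zero-point energy it stands at 71.3 kcal/mol: a correction of -2.0 kcal/mol. 180 of this class's steps give a median correction of -2.0 kcal/mol; their middle four fifths span -3.8 kcal/mol to -1.2 kcal/mol; the step told here lies inside that range. The rule to carry over: electronic barrier less 2.0 kcal/mol gives the barrier with zero-point energy, within 1.8 kcal/mol for at least four in five counted steps. Checked on this step itself: 71.3 kcal/mol from the rule, 71.3 kcal/mol from the calculation, a distance of 0.0 kcal/mol, inside the margin.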